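Which bonds have to be made and broken in `COC/[C:3](=[N:2]\C)[C:7](C)=[N+:8]=[N-:4]>>COC[c:3]1[n:2](C)[n:4][n:8][c:7]1C`? As drawn, from left to right, this step is a ring closure of an alpha-diazoimine to a 1,2,3-triazole. You make one bond, N2-N4, and you break none. Look at the reactant, `C/[N:2]=[C:3](\COC)[C:7](C)=[N+:8]=[N-:4]`. What sits at N2? A methyl group, and N2 is double-bonded to C3. C3 carries the methoxymethyl group and is joined by a single bond to C7, which bears a methyl group of its own. C7 is double-bonded to N8, the atom with the formal positive charge, and N8 is double-bonded to N4, the end atom with the formal negative charge. Now the product, `COC[c:3]1[c:7](C)[n:8][n:4][n:2]1C`. How many atoms stand in its ring? Five, and the formal charges are gone. Write that ring with alternating bonds, and N2-C3 and C7-N8 drop to single bonds, while C3-C7 rises to a double bond. N2 is then bonded to three atoms: its methyl carbon, C3 and N4.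

No structure was relaxed in a solvent model: each such model acts on the gas-phase geometries as they are; barriers are heights above the reactant at its lowest located minimum; one level serves throughout, B3LYP-D3(BJ)/def2-SVP, and the energies are electronic. This step's barrier is 7.4 kcal/mol in a conductor-like polarizable continuum model of acetonitrile and 7.1 kcal/mol in the SMD (solvation model based on density) continuum model of acetonitrile, and the shift is -0.3 kcal/mol. Across the 92 steps counted in this class, eight of ten shifts lie from -0.7 kcal/mol to -0.4 kcal/mol, around a median of -0.6 kcal/mol; this step is one of the counted; it lies above that span. Where a further step of this class comes in, the class's rule gives that step's barrier in the SMD model of acetonitrile as the one in the conductor-like model of acetonitrile less 0.6 kcal/mol, in most cases within 0.2 kcal/mol (so far does the span reach from its median); the margin is on the shift alone, not on how true either model is. Carried out on this step, the rule gives 7.4 kcal/mol less 0.6 kcal/mol, that is 6.8 kcal/mol, and the calculation in the SMD model of acetonitrile has 7.1 kcal/mol, a distance of 0.3 kcal/mol, outside the margin; with nothing taken off the gap would be the same, 0.3 kcal/mol.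

How often such an estimate holds was counted on some computed cases of the class; for further cases it may hold less often.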